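`C/[N:6]=[C:3](\c1ccoc1)[N-:2][N+:8]#[C:7]c1ccccc1`

A: The one bond to make is C7-N6 in `C/[N:6]=[C:3](\c1ccoc1)[N-:2][N+:8]#[C:7]c1ccccc1>>C[n:6]1[c:3](-c2ccoc2)[n:2][n:8][c:7]1-c1ccccc1`, and the drawing marks none to break. As drawn, from left to right, this step is a ring closure of an N-imidoyl nitrile imine to a 4H-1,2,4-triazole.

B: What sits on the two reacting atoms?

A: N6 carries the methyl group and is drawn doubly bonded to C3, which bears the furyl group. C7 carries the phenyl group and is drawn triply bonded to N8, the formal positive centre. N2, the formal negative centre, links C3 to N8.

B: So closing C7-N6 makes a ring of N6, C3, N2, N8 and C7. How far apart are the two ends at the saddle point?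

A: The optimised structure shows a C7-N6 distance of 2.49 Å at the transition state, next to a C7-N6 distance of 1.38 Å at the product end of the path.

B: How far along is that bond electronically?

A: The charges are IAO charges and the bond orders are of Wiberg's kind, in the IAO basis, at B3LYP-D3(BJ)/def2-SVP. The saddle point has a C7-N6 bond order of 0.17 at the transition state, and C7-N6 stands at 11% of its change in bond order. The saddle point is early.

B: What of the ring bonds that are already drawn: N2-C3, C7-N8 and C3-N6?

A: The same structure has an N2-C3 bond order of 1.12 at the transition state, a C7-N8 bond order of 2.19 and a C3-N6 bond order of 1.68.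

B: What charges do N6 and C7 carry along the way?

A: The calculation starts with N6 with a charge of -0.37 e at the reactant end of the path and C7 with a charge of 0.08 e. Then come N6 with a charge of -0.34 e at the transition state and C7 with a charge of 0.14 e.

B: How high is the climb to that saddle point?

A: Unless something else is named, barriers are counted from the reactant at its lowest located minimum and given in electronic energy, in the gas phase, at M06-2X/def2-TZVP//B3LYP-D3(BJ)/def2-SVP. The calculation puts the climb at a barrier of 6.1 kcal/mol at M06-2X/def2-TZVP//B3LYP-D3(BJ)/def2-SVP in the gas phase, in electronic energy, above the reactant at its lowest located minimum.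

B: And where does the step end?

A: The computed path closes with a -59.3 kcal/mol reaction energy at M06-2X/def2-TZVP//B3LYP-D3(BJ)/def2-SVP in the gas phase, in electronic energy, between the reactant and the product, each at its lowest located minimum.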